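`N#C/[CH:6]=[CH:9]\[CH:1]=[CH2:2].N#C[C:8]#[C:4]C#N`

C2-C8 and C6-C4 are the bonds to keep your eye on as you read the reaction as drawn: `N#C/[CH:6]=[CH:9]\[CH:1]=[CH2:2].N#C[C:8]#[C:4]C#N>>N#C[C@@H:6]1[CH:9]=[CH:1][CH2:2][C:8](C#N)=[C:4]1C#N`. As drawn, from left to right, this step is a Diels-Alder reaction with an alkyne as the dienophile.

What are the two molecules on the left? One is a cyano-substituted diene, an open chain of four carbons, C6, C9, C1 and C2, with double bonds at C9-C6 and C2-C1 and a single bond at C1-C9. The other is dicyanoacetylene, built around the triple bond C8-C4. And on the right? You have one molecule, a ring of six carbons. Which bonds are new? C2-C8 and C6-C4 are new carbon-carbon single bonds, and they close that ring. What is gone from the left side? C2-C1 drops to a single bond. C9-C6 drops to a single bond. C1-C9 rises to a double bond. C8-C4, a triple bond on the left, is a double bond in the ring. What sits at the reacting atoms? C2 is a methylene end with two hydrogens. C6 carries one hydrogen and a cyano group, and that group stands cis to C1 across C9-C6 in the diene. C8 and C4 each carry a cyano group. In the product, C6 is the ring's one stereocentre.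

A reaction energy is the difference between the separate, relaxed molecules of the two sides; the comparison is of electronic energies in the gas phase; the two levels differ in how the energy is computed, not in the structures: the geometries are those of B3LYP-D3(BJ)/def2-SVP. For this step the calculation gives a reaction energy of -55.9 kcal/mol at B3LYP-D3(BJ)/def2-SVP and of -50.6 kcal/mol at B3LYP-D3(BJ)/def2-TZVP; that is a shift of +5.3 kcal/mol. Among the 121 steps counted for this class, the same change of level shifts the reaction energy by +5.7 kcal/mol in the median, by +4.9 kcal/mol to +8.3 kcal/mol in eight of ten; this step, one of those counted, lies inside that span. Given a further step of the class, the reaction energy at B3LYP-D3(BJ)/def2-TZVP is estimated as the one at B3LYP-D3(BJ)/def2-SVP plus 5.7 kcal/mol; 2.6 kcal/mol is the margin, as far as that span reaches from the median; the margin is on the shift between the two levels alone, not on how accurate either level is. Applied to this step, the rule turns -55.9 kcal/mol into -50.2 kcal/mol (plus 5.7 kcal/mol); the value computed at B3LYP-D3(BJ)/def2-TZVP is -50.6 kcal/mol; the two values lie 0.4 kcal/mol apart, inside the margin. With the geometries unchanged, a better level, ωB97M-V/def2-TZVP, gives this step a reaction energy of -61.7 kcal/mol.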